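In `CC[C:2]1=[C:7](C)[C@:5]2(C)[N:4]=[N:8][C@H:6]1[N:10]=[N:11]2` the bridgehead carbon C5 bears a methyl group and the bridgehead carbon C6 bears a hydrogen. C2, the carbon bonded to C6, bears the ethyl group. The partner of C2 in the carbon-carbon double bond bears a further methyl group and is bonded to C5. C5 also holds N4 and N11, and C6 also holds N8 and N10. N4 and N8 are joined by a double bond, and so are N10 and N11. Three bridges therefore link the two bridgeheads, two of nitrogen and one of carbon.

What has to happen to this molecule? Written with its atoms labelled, the reaction of the ethyl member is `CC[C:2]1=[C:7](C)[C@:5]2(C)[N:4]=[N:8][C@H:6]1[N:10]=[N:11]2>>CC[c:2]1[cH:6][n:8][n:4][c:5](C)[c:7]1C.[N:10]#[N:11]`. C5-N11 breaks and N10-C6 breaks, in the same step. Two bonds break and none is drawn as forming. N10 and N11 leave as `N#N`. What stays behind is `CCc1cnnc(C)c1C`, a molecule with one six-membered ring. Every member of the series loses the same two nitrogens from the same kind of bridge.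

What, then, differs between the members? The group on C2 alone. The other four reactants are `COC[C:2]1=[C:7](C)[C@:5]2(C)[N:4]=[N:8][C@H:6]1[N:10]=[N:11]2`, `CS[C:2]1=[C:7](C)[C@:5]2(C)[N:4]=[N:8][C@H:6]1[N:10]=[N:11]2`, `CC1=[C:2](C(F)(F)F)[C@H:6]2[N:8]=[N:4][C@:5]1(C)[N:11]=[N:10]2` and `C[C:7]1=[C:2](CO)[C@H:6]2[N:8]=[N:4][C@:5]1(C)[N:11]=[N:10]2`. In all five, C2 is bonded to C6, the bridgehead that holds N10, and the group on C2 sits two ring bonds away from C5 along the carbon bridge. The atom bonded directly to C2 divides the members into two groups. In the methylthio member that atom is sulfur, and a methyl group stands on the sulfur. In the other four it is carbon. Those four divide again by what this carbon carries. In the ethyl member it is a methylene carbon with a methyl group on it. In the methoxymethyl and hydroxymethyl members it is a methylene carbon with an oxygen on it. In the trifluoromethyl member it carries three fluorines.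

How high is the barrier to losing the nitrogen molecule, and how do these groups stand against one another? For all the energies that come, unless the sentence names something else, read every energy as electronic energy at ωB97M-V/def2-TZVP on geometries from B3LYP-D3(BJ)/def2-SVP in the gas phase and every barrier as measured from the reactant at its lowest located minimum. The ethyl group and the methoxymethyl group make the opening pair: The barrier in electronic energy above the reactant at its lowest located minimum at ωB97M-V/def2-TZVP//B3LYP-D3(BJ)/def2-SVP in the gas phase for the ethyl member, 2.4 kcal/mol, and that for the methoxymethyl member, 3.4 kcal/mol, are about the same. With sulfur on C2, the calculation has a barrier for the methylthio member of 2.6 kcal/mol in electronic energy above the reactant at its lowest located minimum at ωB97M-V/def2-TZVP//B3LYP-D3(BJ)/def2-SVP in the gas phase. The two remaining groups stand side by side as well: the barrier in electronic energy above the reactant at its lowest located minimum at ωB97M-V/def2-TZVP//B3LYP-D3(BJ)/def2-SVP in the gas phase for the trifluoromethyl member, 1.9 kcal/mol, is lower than that for the hydroxymethyl member, 3.5 kcal/mol. Across the five members there is a range of 1.6 kcal/mol between the lowest and the highest value of the barrier in electronic energy above the reactant at its lowest located minimum at ωB97M-V/def2-TZVP//B3LYP-D3(BJ)/def2-SVP in the gas phase in the series.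

Does the reaction energy move from member to member along with those barriers? The loss of the nitrogen molecule comes with a reaction energy for the ethyl member of -60.7 kcal/mol in electronic energy between the separate, relaxed molecules of the two sides at ωB97M-V/def2-TZVP//B3LYP-D3(BJ)/def2-SVP in the gas phase. With oxygen on the methylene carbon, the calculation arrives at a reaction energy for the methoxymethyl member of -60.0 kcal/mol in electronic energy between the separate, relaxed molecules of the two sides at ωB97M-V/def2-TZVP//B3LYP-D3(BJ)/def2-SVP in the gas phase. The second oxygen-bearing group gives a reaction energy for the hydroxymethyl member of -60.3 kcal/mol in electronic energy between the separate, relaxed molecules of the two sides at ωB97M-V/def2-TZVP//B3LYP-D3(BJ)/def2-SVP in the gas phase. Three fluorines on the carbon at C2 come with a reaction energy for the trifluoromethyl member of -60.4 kcal/mol in electronic energy between the separate, relaxed molecules of the two sides at ωB97M-V/def2-TZVP//B3LYP-D3(BJ)/def2-SVP in the gas phase. Sulfur on C2 comes with a reaction energy for the methylthio member of -61.2 kcal/mol in electronic energy between the separate, relaxed molecules of the two sides at ωB97M-V/def2-TZVP//B3LYP-D3(BJ)/def2-SVP in the gas phase.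

Where on the path does the transition state stand? From here on the bonds themselves are the subject, and by bond order is meant the Wiberg bond order in the IAO basis, by charge the IAO charge, at B3LYP-D3(BJ)/def2-SVP. The transition state is early in all five members. How far have the two breaking bonds come in each member? The two breaking bonds have made 24% of their change in bond order on average at the transition state of the ethyl member, and the two breaking bonds have made 24% of their change in bond order on average at the transition state of the methylthio member. The two breaking bonds have made 22% of their change in bond order on average at the transition state of the trifluoromethyl member, and the two breaking bonds have made 23% of their change in bond order on average at the transition state of the hydroxymethyl member. For the remaining member, the two breaking bonds have made 23% of their change in bond order on average at the transition state of the methoxymethyl member.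

Does one of the two bonds break ahead of the other, and does the group on C2 tip that balance? Take the group with sulfur and the plain ethyl group. At the transition state of the ethyl member, C5-N11 and N10-C6 are about equally far along, and at the transition state of the methylthio member, C5-N11 and N10-C6 are about equally far along. The fluorine-bearing group sits on the carbon bonded to C6, the bridgehead of N10-C6. There, C5-N11 and N10-C6 are about equally far along at the transition state of the trifluoromethyl member. How evenly do the bonds change across the series? The calculation has a synchronicity of 0.97 at the transition state of the ethyl member, a synchronicity of 0.97 at the transition state of the trifluoromethyl member and a synchronicity of 0.97 at the transition state of the hydroxymethyl member. Beside these stand a synchronicity of 0.98 at the transition state of the methoxymethyl member and a synchronicity of 0.95 at the transition state of the methylthio member.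

How long is the breaking bond at C5, the bridgehead across the carbon bridge from C6? The optimised structures have C5-N11 measuring 1.70 Å at the transition state of the ethyl member, C5-N11 measuring 1.70 Å at the transition state of the methoxymethyl member and C5-N11 measuring 1.71 Å at the transition state of the methylthio member. The two remaining groups come with C5-N11 measuring 1.69 Å at the transition state of the trifluoromethyl member and C5-N11 measuring 1.69 Å at the transition state of the hydroxymethyl member.

One question remains, on the two nitrogens that leave: what charge do they carry on the way out, and do the fluorines reach them? With the ethyl group on C2, the leaving pair shows N11 with a charge of -0.06 e at the transition state of the ethyl member and N10 with a charge of -0.05 e. With three fluorines on the carbon at C2, the leaving pair shows N11 with a charge of -0.05 e at the transition state of the trifluoromethyl member and N10 with a charge of -0.04 e.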